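The question: how far along its path does the saddle point of this step lie, and where does that place stand among the steps of its class?

At the reactant end of the path, before any bond has started to change, two molecules lie side by side with no bond between them. The reaction as drawn is `C[C:8]#[N+:9][CH2-:5].C/[CH:6]=[CH:4]/C=O>>C[C:8]1=[N:9][CH2:5][C@@H:4](C=O)[C@@H:6]1C`. The step drawn here, read from left to right, is a 1,3-dipolar cycloaddition of a nitrile ylide to an alkene.

The nitrile ylide is `C[C:8]#[N+:9][CH2-:5]`. Its heavy atoms make an open chain of four: a methyl carbon, then C8, N9 and C5. C8 carries the methyl group and is joined to N9 by a triple bond as drawn. N9 bears a formal positive charge. C5 is a methylene end, bonded to N9, and bears a formal negative charge. The two ends of this three-atom unit are C8 and C5, with N9 between them, so these two carbons are the ones that take up new bonds.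

The alkene is `C/[CH:6]=[CH:4]/C=O`. Its double bond joins C6 and C4. C6 bears a methyl group and one hydrogen. C4 bears a formyl group and one hydrogen, so the aldehyde carbon sits right next to a reacting atom. Each of the four reacting carbons thus has its own set of neighbours: a methyl group on C8, two hydrogens on C5, a methyl group on C6 and a formyl group on C4.

Two bonds form. The new bond C8-C6 joins the methyl-bearing end of the ylide to the methyl-bearing carbon of the alkene. The new bond C5-C4 joins the methylene end to the formyl-bearing carbon. C6-C4 drops to a single bond. C8-C6 and C5-C4 form in the same step, and no bond breaks.

The product is `C[C:8]1=[N:9][CH2:5][C@@H:4](C=O)[C@@H:6]1C`. It holds a five-membered ring of four carbons and one nitrogen. Going round it from C8, the ring runs through N9, C5, C4 and C6 and back to C8. C8 keeps its methyl group and is doubly bonded to N9 as drawn. C5 is now a ring methylene, C4 holds the formyl group and C6 holds the methyl group. C4 and C6 are both stereocentres as drawn, and N9 and C5 carry no formal charge.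

Counted from the complex of the two partners, the energies are electronic, at B3LYP-D3(BJ)/def2-SVP in the gas phase; how far a bond has come is measured by the share made of its change in Wiberg bond order from end to end of the path. The barrier comes to 4.1 kcal/mol, the reaction energy to -60.6 kcal/mol. At the saddle point C8-C6 measures 2.33 Å (bond order 0.26) and C5-C4 measures 2.71 Å (bond order 0.14). 20%: so far, on the mean, the two forming bonds have come at the saddle point; over 166 steps of the class, computed alike, the median is 23%, and the middle eight tenths run from 17% to 27%: this step lies inside that span. Halved at the median of their reaction energies, -61.9 kcal/mol, these steps show a median of 22% at the saddle points of the more downhill half and of 24% in the other half: in this class the bonds have come less far at the saddle points of the more downhill steps; this step is of the less downhill half. Three classes, computed alike and ordered by their median reaction energies, each with that median and, behind it, the median of how far the bonds have come at its saddle points: this step's own class, 166 steps: -61.9 kcal/mol, 23%; 165 steps of the kind a hetero-Diels-Alder reaction of a heterodiene with an alkene: -29.0 kcal/mol, 35%; 67 steps of the kind a [1,7]-sigmatropic hydrogen shift: -3.7 kcal/mol, 49%. For steps of this kind the more reliable ωB97M-V/def2-TZVP puts the reaction energy about 8 kcal/mol lower than B3LYP-D3(BJ)/def2-SVP does, which would make it about -69 kcal/mol for this step. At ωB97M-V/def2-TZVP the median reaction energy for this step's class would be about -70 kcal/mol in place of -61.9 kcal/mol.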